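`Br[C:7]([CH:4]=[CH2:3])=[CH2:5].CCC(=O)/[CH:6]=[CH:1]\C`

Look at the two molecules as drawn, and start with what sits on each carbon. The diene carries a bromine on C7, one of its two inner carbons. The other inner carbon, C4, bears only a hydrogen, and the two ends, C3 and C5, are plain methylene ends. In the partner, the double bond runs between C1 and C6. C6 bears the propanoyl group, so the carbonyl carbon stands right next to a reacting atom, and C1 bears a methyl group. Here is the step, left to right: `Br[C:7]([CH:4]=[CH2:3])=[CH2:5].CCC(=O)/[CH:6]=[CH:1]\C>>CCC(=O)[C@@H:6]1[CH2:5][C:7](Br)=[CH:4][CH2:3][C@@H:1]1C`

What has to change? Read the two sides against each other. C3 is now bonded to C1 and C5 to C6, so two new bonds close a six-membered ring. C3-C4, C7-C5 and C1-C6 each drop to a single bond, while C4-C7 rises to a double bond, and the bromine stays on C7.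

As drawn, from left to right, this step is a Diels-Alder reaction.

At the saddle point the reacting atoms form a ring of six atoms, and this transition state is exo, with the propanoyl carbonyl group s-cis to the C1-C6 double bond. That saddle point and the minima on both sides were optimised at B3LYP-D3(BJ)/def2-SVP in gas phase. Every other level you meet below is a single point on those geometries.

So what is a barrier worth once you change the level? How far does it differ with another functional, and how far with another basis set? Which way does each shift go?

Unless the sentence names something else, read every energy as electronic energy at B3LYP-D3(BJ)/def2-SVP in the gas phase and every barrier as measured from the separated molecules.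

Start with the neighbour on the same basis set: going from B3LYP-D3(BJ)/def2-SVP to B3LYP/def2-SVP//B3LYP-D3(BJ)/def2-SVP, in electronic energy in the gas phase, raises the barrier, counted from the separated molecules, by 10.7 kcal/mol. Next, change the basis set alone: going from B3LYP-D3(BJ)/def2-SVP to B3LYP-D3(BJ)/def2-TZVP//B3LYP-D3(BJ)/def2-SVP, in electronic energy in the gas phase, raises the barrier, counted from the separated molecules, by 2.5 kcal/mol. Now take a different functional on the original basis set: going from B3LYP-D3(BJ)/def2-SVP to PBE0-D3(BJ)/def2-SVP//B3LYP-D3(BJ)/def2-SVP, in electronic energy in the gas phase, lowers the barrier, counted from the separated molecules, by 1.4 kcal/mol. One further functional remains, again on that basis set: going from B3LYP-D3(BJ)/def2-SVP to ωB97X-D/def2-SVP//B3LYP-D3(BJ)/def2-SVP, in electronic energy in the gas phase, raises the barrier, counted from the separated molecules, by 4.0 kcal/mol.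

And where do the barriers themselves stand? Level after level on the same structures (the saddle point and the minima on both sides, from B3LYP-D3(BJ)/def2-SVP), the barrier in electronic energy above the separated molecules in the gas phase reads 14.6 kcal/mol at B3LYP-D3(BJ)/def2-SVP, 25.3 kcal/mol at B3LYP/def2-SVP, 17.1 kcal/mol at B3LYP-D3(BJ)/def2-TZVP, 13.2 kcal/mol at PBE0-D3(BJ)/def2-SVP and 18.6 kcal/mol at ωB97X-D/def2-SVP.

What about the other end of the step, the product against the separated reactants? Begin at the geometry's own level, where the calculation has a reaction energy that comes to -45.0 kcal/mol between the separate, relaxed molecules of the two sides, in electronic energy at B3LYP-D3(BJ)/def2-SVP in the gas phase. The neighbour on the same basis set shows a reaction energy that comes to -35.8 kcal/mol between the separate, relaxed molecules of the two sides, in electronic energy at B3LYP/def2-SVP//B3LYP-D3(BJ)/def2-SVP in the gas phase. Changing the basis set alone, you find a reaction energy that comes to -38.1 kcal/mol between the separate, relaxed molecules of the two sides, in electronic energy at B3LYP-D3(BJ)/def2-TZVP//B3LYP-D3(BJ)/def2-SVP in the gas phase. The next functional brings a reaction energy that comes to -55.3 kcal/mol between the separate, relaxed molecules of the two sides, in electronic energy at PBE0-D3(BJ)/def2-SVP//B3LYP-D3(BJ)/def2-SVP in the gas phase. The final one brings a reaction energy that comes to -53.6 kcal/mol between the separate, relaxed molecules of the two sides, in electronic energy at ωB97X-D/def2-SVP//B3LYP-D3(BJ)/def2-SVP in the gas phase. Outside that comparison, ωB97M-V/def2-TZVP, which benchmarks usually find more accurate, gives this step a barrier of 20.2 kcal/mol and a reaction energy of -47.3 kcal/mol on the same geometries.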